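A: Begin with the bonds in `FC(F)(F)[C:2](=[O:8])[CH-:6][N+:1]#[C:5]c1ccncc1>>FC(F)(F)[c:2]1[o:8][c:5](-c2ccncc2)[n:1][cH:6]1`. C5-O8 is the one bond that has to be made, and no bond has to be broken.

B: So O8, the carbonyl oxygen on C2, has to reach C5, the carbon that carries the pyridine ring and is drawn with a triple bond to N1?

A: Yes. The chain O8, C2, C6, N1, C5 closes on itself. The formal charges on the left, minus on C6 and plus on N1, are gone on the right. The product is a five-membered ring with the trifluoromethyl group and the pyridine ring as its substituents.

B: And the other bonds? C5-N1 is drawn triple on the left, C2-O8 double, C6-C2 single. On the right each of them lies in the ring.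

A: The step drawn here, read from left to right, is a ring closure of a C-acyl nitrile ylide to an oxazole.

B: What is open, then? How high is the climb to the saddle point? From where is it counted? How far does that number move with the level of theory, and with the medium?

A: Start with one convention: unless the sentence names something else, read every energy as electronic energy at ωB97M-V/def2-TZVP on geometries from B3LYP-D3(BJ)/def2-SVP in the gas phase and every barrier as measured from the reactant at its lowest located minimum. The calculation finds a barrier of 0.7 kcal/mol at ωB97M-V/def2-TZVP//B3LYP-D3(BJ)/def2-SVP in the gas phase, in electronic energy, above the reactant at its lowest located minimum.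

B: And from the other starting point, the minimum at the reactant end of the path?

A: From there the computed climb is a barrier of 0.7 kcal/mol at ωB97M-V/def2-TZVP//B3LYP-D3(BJ)/def2-SVP in the gas phase, in electronic energy, above the minimum at the reactant end of the path.

B: Now the level. What do other methods give on the same geometries?

A: The barrier in electronic energy above the reactant at its lowest located minimum in the gas phase, always with the saddle point and the minima on both sides as optimised at B3LYP-D3(BJ)/def2-SVP, comes to 1.4 kcal/mol at B3LYP-D3(BJ)/def2-SVP, 2.3 kcal/mol at M06-2X/6-311+G(d,p), 1.7 kcal/mol at PBE0-D3(BJ)/def2-TZVP and 0.7 kcal/mol at ωB97M-V/def2-TZVP.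

B: And each against the level of the geometry itself?

A: Going from B3LYP-D3(BJ)/def2-SVP to M06-2X/6-311+G(d,p)//B3LYP-D3(BJ)/def2-SVP, in electronic energy in the gas phase, moves the barrier, counted from the reactant at its lowest located minimum, by 0.9 kcal/mol: the two values count as about the same. Next to that, going from B3LYP-D3(BJ)/def2-SVP to PBE0-D3(BJ)/def2-TZVP//B3LYP-D3(BJ)/def2-SVP, in electronic energy in the gas phase, moves the barrier, counted from the reactant at its lowest located minimum, by 0.3 kcal/mol: the two values count as about the same.

B: What about the medium?

A: One solvent comes in two continuum models. Going from the gas phase to a conductor-like polarizable continuum model of acetonitrile at B3LYP-D3(BJ)/def2-SVP, in electronic energy, raises the barrier, counted from the reactant at its lowest located minimum, by 2.1 kcal/mol. Beside it, going from the gas phase to the SMD (solvation model based on density) continuum model of acetonitrile at B3LYP-D3(BJ)/def2-SVP, in electronic energy, raises the barrier, counted from the reactant at its lowest located minimum, by 2.3 kcal/mol.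

B: And the other solvent?

A: Going from the gas phase to a conductor-like polarizable continuum model of toluene at B3LYP-D3(BJ)/def2-SVP, in electronic energy, raises the barrier, counted from the reactant at its lowest located minimum, by 1.1 kcal/mol. Beside it, going from the gas phase to the SMD (solvation model based on density) continuum model of toluene at B3LYP-D3(BJ)/def2-SVP, in electronic energy, raises the barrier, counted from the reactant at its lowest located minimum, by 1.5 kcal/mol.

B: Where does the step lead?

A: The path ends with a -48.0 kcal/mol reaction energy at ωB97M-V/def2-TZVP//B3LYP-D3(BJ)/def2-SVP in the gas phase, in electronic energy, between the minima at the two ends of the path. The step shows a -39.3 kcal/mol reaction energy at B3LYP-D3(BJ)/def2-SVP in the gas phase, in electronic energy, between the minima at the two ends of the path.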